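In `O=[N+]([O-])c1ccc([C@@H:4]([CH:1]=[CH2:9])[O:7][C:2]#[N:3])cc1>>O=[N+]([O-])c1ccc(/[CH:4]=[CH:1]/[CH2:9][N:3]=[C:2]=[O:7])cc1` the bond to make is N3-C9 and the bond to break is O7-C4.

As drawn, from left to right, this step is a [3,3]-sigmatropic rearrangement of an allylic cyanate or thiocyanate to an isocyanate or isothiocyanate.

The reactant is an allylic cyanate. C4 is its stereocentre and carries one hydrogen, a benzene ring, the oxygen O7 and the vinyl carbon C1. C1 bears one hydrogen, and C9 is the methylene end of the vinyl group, with two hydrogens. O7 links C4 to the cyano group, in which C2 is triple-bonded to N3. The benzene ring has a nitro group para to C4, and none of the bonds of the ring or the nitro group changes between the two sides. Both molecules are neutral overall, and the formal charges drawn are the pair inside the nitro group. No hydrogen changes its atom.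

Two three-atom chains hang on the O7-C4 bond: O7, C2, N3 on one side and C4, C1, C9 on the other. The new bond N3-C9 joins their outer ends. Four other bonds change order. C2-O7 rises to a double bond, and C4-C1 rises to a double bond. N3-C2 drops to a double bond, and C1-C9 drops to a single bond. At the saddle point the reacting atoms form a ring of six atoms: O7, C2, N3, C9, C1 and C4.

The product carries an isocyanate group on the methylene carbon C9 and a trans alkene between C4 and C1. C4 now bears the benzene ring and one hydrogen, and the product has no stereocentre.

The geometries come from B3LYP-D3(BJ)/def2-SVP; the barriers, electronic energies in the gas phase, count from the reactant at its lowest located minimum. This step's barrier is 10.2 kcal/mol at B3LYP-D3(BJ)/def2-SVP and 15.6 kcal/mol at ωB97M-V/def2-TZVP: it moves by +5.4 kcal/mol. Its class, 165 steps computed alike, has a median of +5.1 kcal/mol for that change, with eight of ten from +4.1 kcal/mol to +6.9 kcal/mol: this step lies inside that span. Add the class's median to a barrier at B3LYP-D3(BJ)/def2-SVP: in eight of ten or more of these steps the sum lay within 1.8 kcal/mol of the barrier at ωB97M-V/def2-TZVP; on a next step of the class allow for as much. For this step the sum is 15.3 kcal/mol and the barrier at ωB97M-V/def2-TZVP 15.6 kcal/mol: 0.3 kcal/mol apart, within the allowance.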